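`COc1ccccc1[S@@:7](=O)[O:8][CH2:1][CH:9]=[CH2:3]`

The two bonds on our board are C3-S7 and C1-O8, so let us write the step out in full: `COc1ccccc1[S@@:7](=O)[O:8][CH2:1][CH:9]=[CH2:3]>>COc1ccccc1[S@:7](=O)([CH2:3][CH:9]=[CH2:1])=[O:8]`. C3-S7 forms and C1-O8 breaks. The step drawn here, read from left to right, is a [2,3] rearrangement of an allyl sulfinate to an allyl sulfone.

Let us read the left side slowly. S7 carries a benzene ring with a methoxy group next to the sulfur-bearing carbon, a terminal oxygen, and O8. O8 carries the allyl chain through C1, and C3 is the terminal alkene carbon, joined to C9. On the right, the chain hangs from S7 through C3, so the chain has turned round. C3-C9 drops to a single bond, C9-C1 rises to a double bond, and O8-S7 gains double-bond character. At the transition state the reacting atoms form a ring of five atoms: S7, O8, C1, C9 and C3.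

Now our questions. How high is this saddle point? Which kind of energy are we quoting when we answer, and what happens to the figure when we change the level?

We start by fixing our terms: the setting, unless another is named: electronic energy, ωB97M-V/def2-TZVP//B3LYP-D3(BJ)/def2-SVP, the gas phase; a barrier is measured from the reactant at its lowest located minimum. On that footing, the calculation gives a 35.8 kcal/mol barrier in electronic energy above the reactant at its lowest located minimum at ωB97M-V/def2-TZVP//B3LYP-D3(BJ)/def2-SVP in the gas phase.

Let us walk through the kinds of energy on this same saddle point. Next on the board goes a 34.9 kcal/mol barrier in electronic energy with zero-point energy above the reactant at its lowest located minimum at ωB97M-V/def2-TZVP//B3LYP-D3(BJ)/def2-SVP in the gas phase. Then we write a 34.4 kcal/mol barrier in enthalpy above the reactant at its lowest located minimum at ωB97M-V/def2-TZVP//B3LYP-D3(BJ)/def2-SVP in the gas phase. The free energy brings a 36.5 kcal/mol barrier in free energy (harmonic, 1 atm) above the reactant at its lowest located minimum at ωB97M-V/def2-TZVP//B3LYP-D3(BJ)/def2-SVP in the gas phase. A second treatment of that free energy brings a 35.8 kcal/mol barrier in free energy (low modes after Grimme, 1 atm) above the reactant at its lowest located minimum at ωB97M-V/def2-TZVP//B3LYP-D3(BJ)/def2-SVP in the gas phase.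

The standard state of a free energy for a dissolved species is the reference concentration to which that free energy is referred. On that reference we write a 36.5 kcal/mol barrier in free energy (harmonic, 1 M) above the reactant at its lowest located minimum at ωB97M-V/def2-TZVP//B3LYP-D3(BJ)/def2-SVP in the gas phase. The second treatment, on the same reference, brings a 35.8 kcal/mol barrier in free energy (low modes after Grimme, 1 M) above the reactant at its lowest located minimum at ωB97M-V/def2-TZVP//B3LYP-D3(BJ)/def2-SVP in the gas phase.

Now we turn to the level of theory. Level after level on the same structures (the saddle point and the minima on both sides, from B3LYP-D3(BJ)/def2-SVP), the barrier in electronic energy above the reactant at its lowest located minimum in the gas phase reads 34.9 kcal/mol at B3LYP-D3(BJ)/def2-SVP, 28.4 kcal/mol at B3LYP-D3(BJ)/def2-TZVP, 35.0 kcal/mol at ωB97X-D/def2-TZVP and 35.8 kcal/mol at ωB97M-V/def2-TZVP. In electronic energy in the gas phase, the change from B3LYP-D3(BJ)/def2-SVP to B3LYP-D3(BJ)/def2-TZVP//B3LYP-D3(BJ)/def2-SVP lowers the barrier, counted from the reactant at its lowest located minimum, by 6.5 kcal/mol. For the remaining comparison, in electronic energy in the gas phase, the change from B3LYP-D3(BJ)/def2-SVP to ωB97X-D/def2-TZVP//B3LYP-D3(BJ)/def2-SVP moves the barrier, counted from the reactant at its lowest located minimum, by 0.1 kcal/mol, which counts as about the same.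

Where does the step lead? We write down a reaction energy in electronic energy between the minima at the two ends of the path at B3LYP-D3(BJ)/def2-SVP in the gas phase that comes to 4.5 kcal/mol. The step closes with a reaction energy in electronic energy between the minima at the two ends of the path at ωB97M-V/def2-TZVP//B3LYP-D3(BJ)/def2-SVP in the gas phase that comes to -8.8 kcal/mol.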